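`C=[C:2]1C[C:6]1(C)[CH2:7][CH:9]=O`

Student: When the formyl carbon C9 shifts from C7 to C2 in `C=[C:2]1C[C:6]1(C)[CH2:7][CH:9]=O`, what does the saddle point look like and how high does it stand?

Tutor: Let me begin with what a forecaster thought who saw only the drawn structures. The forecaster pictured the step as a shift of the formyl carbon over a three-carbon unit. It reasoned that the ring bond would play the part that a double bond plays in an ordinary shift of this kind. The forecaster reasoned that a strong carbon-carbon single bond should be largely broken at the top, and it expected the barrier to reflect that cost. It thought that the carbonyl oxygen would steady the departing formyl carbon, and that the opening ring bond would spread out whatever radical character arose at the methylene carbon. For the geometry, the forecaster expected the bond from the formyl carbon to the methylene carbon to be greatly stretched. It argued that migrations of an acyl group should go by an open arrangement. The ring bond should be clearly lengthened, the forecaster thought, but it expected this bond to be stretched by a smaller amount than the other breaking bond. On the position of the transition state, the forecaster reasoned that the cost of breaking a strong bond should keep it near the middle.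

Now read the structures yourself. In the reactant, C2 and C6 are two of the three ring carbons; C2 carries the exocyclic methylene group, and C6 carries a methyl group and the methylene carbon C7, which bears the aldehyde carbon C9. In the product `C=[C:2](C[C:6](C)=[CH2:7])[CH:9]=O` the three-membered ring is gone. C2-C6 breaks, C9-C7 breaks, C2-C9 forms, and C6-C7 rises to a double bond. The four atoms C2, C6, C7 and C9 make up the four-membered ring of reacting atoms at the transition state.

For the geometry, the calculation gives lengths of 1.81 Å for C2-C6 and 1.61 Å for C9-C7 and 1.72 Å for C2-C9 at the transition state. Of the two breaking bonds, C2-C6 at the transition state, 1.81 Å, is longer than C9-C7, 1.61 Å. So the forecaster's guess that the ring bond would be stretched less than the other breaking bond did not hold. A word on terms: by bond order is meant the Wiberg bond order in the IAO basis, by charge the IAO charge, at B3LYP-D3(BJ)/def2-SVP on the data set's geometries. On how much each breaking bond has changed: C2-C6 has made 56% of its change in bond order at the transition state, and C9-C7 has made 16% of its change in bond order. For the forming bond, C2-C9 has made 64% of its change in bond order. Over the set, on average the three forming and breaking bonds stand at 45% of their change in bond order. The bond that becomes the new alkene shows a bond order of 1.06 for C6-C7. The charges put C7 with a charge of -0.32 e beside C9 with a charge of 0.20 e.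

Now your second question, the height. A convention comes first: energies are given in electronic energy at B3LYP-D3/TZVP in the gas phase, unless something else is named, and a barrier is counted from the reactant as the data set optimised it on its own. The RGD1 data set gives the energies, at B3LYP-D3/TZVP; ours, on the set's geometries, are the bond orders and charges, at B3LYP-D3(BJ)/def2-SVP; the set assigned the saddle point to this reaction with a trained classifier, and it reports no path followed from it at a DFT level. The data set lists this step in the opposite direction: the side told here as the reactant is the one that it lists as the product, and the barrier told here is counted from the data set's own energies of the saddle point and of that side. For the climb the calculation gives a barrier of 54.3 kcal/mol in electronic energy at B3LYP-D3/TZVP in the gas phase (above the reactant as the data set optimised it on its own). Between the two sides it gives a -21.6 kcal/mol reaction energy in electronic energy at B3LYP-D3/TZVP in the gas phase (between the molecules of the two sides, each as the data set optimised it on its own). The way back has a 75.9 kcal/mol reverse barrier in electronic energy at B3LYP-D3/TZVP in the gas phase (above the product as the data set optimised it on its own).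

That leaves the verdicts, item by item. On the height: the blind forecast of 38.0 kcal/mol for the barrier in electronic energy at B3LYP-D3/TZVP in the gas phase (above the reactant as the data set optimised it on its own) was 16.3 kcal/mol too low. On the ring bond: the blind forecast of 1.95 Å for C2-C6 at the transition state was 0.14 Å too long, which counts as a hit. On the bond that the formyl carbon gives up: the forecast of 2.20 Å for C9-C7 was 0.59 Å too long. On the position of the saddle point: the blind forecast that the transition state would be central holds: this is a central transition state.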